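`N#CC[C@@H:2]1[CH2:10][C@H:9]2[CH:5]=[CH:4][C@@H:6]1[CH:1]=[CH:8]2>>N#CC[CH:2]=[CH2:10].[cH:9]1[cH:5][cH:4][cH:6][cH:1][cH:8]1`

`FC(F)(F)[C@H:2]1[CH2:10][C@H:9]2[CH:5]=[CH:4][C@@H:6]1[CH:1]=[CH:8]2>>FC(F)(F)[CH:2]=[CH2:10].[cH:9]1[cH:5][cH:4][cH:6][cH:1][cH:8]1`

The two reactions shown share their class: either one, taken from left to right as drawn, is a retro-Diels-Alder loss of an alkene from a bicyclooctadiene to an arene.

The cyanomethyl member and the trifluoromethyl member have the same bicyclic carbon frame on the left-hand side and the same benzene on the right-hand side. The left-hand side of each is one molecule: bridgehead carbons C9 and C6 are tied by three bridges, namely the double bonds C5-C4 and C1-C8 and the saturated C2-C10 link. The right-hand side of each is two molecules: benzene, built from C9, C5, C4, C6, C1 and C8, and an alkene, built from C2 and C10. C9-C10 and C6-C2 break. The right-hand side has no link between atoms that were unconnected on the left. In place of the lost bonds, C2-C10 rises to a double bond, and C9-C5, C9-C8, C4-C6 and C6-C1 gain double-bond character. C5-C4 and C1-C8, drawn double on the left, are ring bonds of benzene on the right.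

The one group that is changed stands on C2: cyanomethyl in the cyanomethyl member, trifluoromethyl in the trifluoromethyl member. On the left-hand side it sits directly on C2, an atom that loses its bond to C6. On the right-hand side it sits on C2 of the alkene, and C10 is the methylene end. Benzene carries neither group.

The four numbers rest on the structures optimised at B3LYP-D3(BJ)/def2-SVP; gas phase and electronic energy are common to the four reaction energies; right-hand side less left-hand side, taken between the separate, relaxed molecules of the two sides: that is either member's reaction energy; a difference of 1.0 kcal/mol or less is too close to call; above that, the lower reaction energy is the more negative or less positive one.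

For the reaction energy at B3LYP-D3(BJ)/def2-SVP the calculation returns -3.9 kcal/mol for the cyanomethyl member and -1.7 kcal/mol for the trifluoromethyl member; the difference comes to 2.2 kcal/mol, and the lower value belongs to the cyanomethyl member.

The cyanomethyl member has a reaction energy of -9.8 kcal/mol at B3LYP-D3(BJ)/def2-TZVP, the trifluoromethyl member one of -9.1 kcal/mol, 0.7 kcal/mol from each other: no lower member is named.

The difference, the trifluoromethyl member's reaction energy less the cyanomethyl member's, is itself a reaction energy: that of a formal exchange, the trifluoromethyl member's reaction run forwards and the cyanomethyl member's run backwards.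

Putting B3LYP-D3(BJ)/def2-TZVP in place of B3LYP-D3(BJ)/def2-SVP shifts the cyanomethyl member's reaction energy by -5.9 kcal/mol and the trifluoromethyl member's by -7.4 kcal/mol; with its sign, the difference is +2.2 kcal/mol before and +0.7 kcal/mol after the change, 1.5 kcal/mol apart.

For this class the count runs over 130 pairs, which draw on 110 reactions: a reaction energy shifts by 6.1 kcal/mol in the median, a difference by 0.3 kcal/mol (sizes only); eight in ten differences change by 0.8 kcal/mol at most; of 70 pairs with a lower member at B3LYP-D3(BJ)/def2-SVP, that member is still the lower at B3LYP-D3(BJ)/def2-TZVP in 58, the other one in none, and the call is too close in 12; this pair is one of the pairs counted for the class.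

In the case of one more pair from this class, the difference at B3LYP-D3(BJ)/def2-SVP serves as the estimate at B3LYP-D3(BJ)/def2-TZVP, to within 0.8 kcal/mol eight times out of ten; the lower member stays the lower in 58 of 70 pairs that can be ranked; one reaction energy alone shifts by 6.1 kcal/mol in the median, at least double the 0.3 kcal/mol of a difference; what is measured is the change of level, not the error of either level.

For this pair the rule is off by 1.5 kcal/mol, a miss outside the 0.8 kcal/mol that covers eight pairs in ten; the ranking that can be given at B3LYP-D3(BJ)/def2-SVP, with the cyanomethyl member lower, is too close to call at B3LYP-D3(BJ)/def2-TZVP.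

How often such an estimate holds was counted on some computed cases of the class; for further cases it may hold less often.

B3LYP-D3(BJ)/def2-TZVP puts the reaction energies too low: on the same geometries ωB97M-V/def2-TZVP gives +0.6 kcal/mol for the cyanomethyl member and +2.1 kcal/mol for the trifluoromethyl member. Whether the step for the trifluoromethyl member is uphill or downhill therefore depends on the level.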